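`C[C@]1(C#N)[NH:3][C@@H:7]1C`

Two bonds change in this step: C7-H7 breaks and N3-H7 forms. The hydrogen H7 leaves the ring carbon C7 and ends on the ring nitrogen N3, the atom directly bonded to C7.

What do the drawn structures show? The starting molecule `C[C@]1(C#N)[NH:3][C@@H:7]1C` is a three-membered ring of one nitrogen and two carbons. C7 carries a methyl group and H7; the other ring carbon carries a methyl group and the cyano group. In `C[C@]1(C#N)[NH2+:3][C-:7]1C` the nitrogen holds two hydrogens and a formal positive charge, and C7 holds a formal negative charge. The ring atoms stay joined as they were, and the molecule as a whole stays neutral.

On which structures do the energies rest? The saddle point and the minima on both sides of it were optimised at B3LYP-D3(BJ)/def2-SVP in the gas phase. Any other level enters as a single point on those structures. One convention applies throughout: unless something else is named, an energy here is an electronic energy at B3LYP-D3(BJ)/def2-SVP in the gas phase, and a barrier is counted from the minimum at the reactant end of the path.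

How high is the climb to the saddle point? For the shift of H7 from C7 to N3 the calculation finds that, with the saddle point and the minima on both sides kept as optimised at B3LYP-D3(BJ)/def2-SVP, the barrier in electronic energy above the minimum at the reactant end of the path in the gas phase comes to 80.1 kcal/mol at B3LYP-D3(BJ)/def2-SVP, 80.8 kcal/mol at B3LYP/def2-SVP and 78.6 kcal/mol at ωB97M-V/def2-TZVP.

What does the charge-separated product cost against the starting ring? At the level of the geometries the computed answer is a 56.9 kcal/mol reaction energy in electronic energy between the minima at the two ends of the path at B3LYP-D3(BJ)/def2-SVP in the gas phase. With the dispersion term left out, the same two minima give a 57.4 kcal/mol reaction energy in electronic energy between the minima at the two ends of the path at B3LYP/def2-SVP//B3LYP-D3(BJ)/def2-SVP in the gas phase. The third level yields a 56.1 kcal/mol reaction energy in electronic energy between the minima at the two ends of the path at ωB97M-V/def2-TZVP//B3LYP-D3(BJ)/def2-SVP in the gas phase.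

What does the dispersion term do to the barrier? Here at B3LYP-D3(BJ)/def2-SVP, in electronic energy, the D3(BJ) dispersion term moves the barrier, counted from the minimum at the reactant end of the path, by 0.7 kcal/mol, which counts as about the same.

And what comes of exchanging the level of the geometries for the third level? For this saddle point, going from B3LYP-D3(BJ)/def2-SVP to ωB97M-V/def2-TZVP//B3LYP-D3(BJ)/def2-SVP, in electronic energy in the gas phase, lowers the barrier, counted from the minimum at the reactant end of the path, by 1.5 kcal/mol.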